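`COC(OC)[C@@:7]1(C)[CH2:3][O:8][C:1]1=O>>COC(OC)[C:7](C)=[CH2:3].O=[C:1]=[O:8]`

`C[C@@:7]1(CC#N)[CH2:3][O:8][C:1]1=O>>C[C:7](CC#N)=[CH2:3].O=[C:1]=[O:8]`

The two reactions drawn here belong to one class: read from left to right, each is a loss of carbon dioxide from a beta-lactone ([2+2] cycloreversion to an alkene).

The dimethoxymethyl member and the cyanomethyl member share one core: a four-membered lactone ring carrying a methyl group. Going round it: C1 is the carbonyl carbon, bonded to the ring oxygen O8; O8 is bonded to the methylene carbon C3; C3 is bonded to C7, the quaternary carbon; and C7 closes the ring back onto C1. Same bond changes in both. Two bonds break, C7-C1 and C3-O8, and no bond forms between atoms that were apart. The two bonds left from the ring are between atoms already joined: C7-C3 rises to a double bond, and O8-C1 rises to a double bond. The products are carbon dioxide, made up of C1, O8 and the carbonyl oxygen, and an alkene whose double bond joins C7 to the terminal methylene C3.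

One thing changes: the second substituent on C7, next to the methyl. In the dimethoxymethyl member it is a carbon with one hydrogen and two methoxy groups; in the cyanomethyl member it is a methylene carrying a cyano group. Either way, that group is bonded directly to C7, an atom that loses its bond to C1, and it ends up on the alkene carbon.

The numbers compared are barriers at B3LYP-D3(BJ)/def2-SVP in the gas phase; one set of geometries, from B3LYP-D3(BJ)/def2-SVP, serves both kinds of energy, and the harmonic frequencies come from there too; at 1.0 kcal/mol or less a gap counts as too close to call; the zero of both barriers is the reactant at its lowest located minimum; 298.15 K and 1 atm, ideal gas, are the conditions of the free energies.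

In electronic energy the calculation gives 38.7 kcal/mol for the dimethoxymethyl member and 40.3 kcal/mol for the cyanomethyl member: the dimethoxymethyl member has the lower barrier, by 1.6 kcal/mol.

For the dimethoxymethyl member the barrier in free energy is 35.7 kcal/mol, for the cyanomethyl member it is 37.0 kcal/mol; the gap is 1.3 kcal/mol, and the lower barrier is the dimethoxymethyl member's.

The change from electronic energy to free energy moves the dimethoxymethyl member's barrier by -3.0 kcal/mol and the cyanomethyl member's by -3.3 kcal/mol; the cyanomethyl member's barrier less the dimethoxymethyl member's makes a gap of +1.6 kcal/mol before the change and of +1.3 kcal/mol after, a move of 0.3 kcal/mol.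

With 196 pairs of 106 reactions of this class counted, the same change of the kind of energy moves a barrier by 3.1 kcal/mol in the median and a pair's gap by 0.3 kcal/mol, sizes without sign; eight of ten gaps move by 0.7 kcal/mol or less; 151 of the pairs have a gap that is called in electronic energy: in free energy the order is kept in 142 of these, turned round in none and too close to call in 9; this pair is among those counted.

Where a further pair of the class comes in, the gap in free energy is usually found within 0.7 kcal/mol of the gap in electronic energy; against a gap's 0.3 kcal/mol, a barrier's own median move is 3.1 kcal/mol: twice as much or more; what is counted is what the change of the kind of energy does to a pair's gap, not the error of the harmonic treatment.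

For this pair the gap's move is 0.3 kcal/mol: within the 0.7 kcal/mol that covers eight cases of ten; the dimethoxymethyl member has the lower barrier in electronic energy and in free energy alike: the order holds.

How often such an estimate holds was counted on some computed cases of the class; for further cases it may hold less often.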